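Reactant end of the path, every bond still as drawn, and that is where these notes start. The whole step, for reference: `CC(C)(C)[B@H-:4](C)[N+:9](C)=[CH2:3]>>CC(C)(C)[B:4](C)[N:9](C)[CH3:3]`. Left side first. B4 is a boron with four neighbours: a tert-butyl group, a methyl group, H4 and N9. It carries the formal negative charge. N9 carries the formal positive charge and has three neighbours: B4, a methyl group and C3. C3 is a methylene end, joined to N9 by a double bond. Right side next. The former H4 now stands on C3, so C3 has become a methyl group and N9 bears two methyl groups in all. B4 has three neighbours left, the tert-butyl group, the methyl group and N9, and both formal charges are gone.

As drawn, from left to right, this step is a hydride shift from boron to carbon in the Lewis adduct of a borane and an imine. The step starts from the Lewis adduct of the borane and the imine, and the B-N bond stays; the saddle point and the path are computed here for that adduct alone, in the gas phase.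

Going by the drawing: H4-C3 forms, B4-H4 breaks, and C3-N9 drops to a single bond. B4-N9 is drawn single on both sides. H4 is the one atom that changes partners, and its two partners, B4 and C3, are both bonded to N9. So the atoms to watch are H4, B4 and C3.

Conventions for these notes, so that later me reads the numbers correctly: unless the sentence names something else, read every energy as electronic energy at B3LYP-D3(BJ)/def2-SVP in the gas phase and every barrier as measured from the minimum at the reactant end of the path. Likewise, bond orders are Wiberg bond orders in the IAO basis and charges are IAO charges.

Where does the transition state lie? The transition state is reached at 22% of the stretch of the path in which the bonds change. Atoms to look at next, H4, B4 and C3: once 22% of the stretch of the path in which the bonds change lies behind, the electronic energy at B3LYP-D3(BJ)/def2-SVP in the gas phase has come to 27.1 kcal/mol above the minimum at the reactant end of the path; H4-C3 measures 1.93 Å (bond order 0.11), B4-H4 measures 1.27 Å (0.77).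

How high is that climb? The calculation finds a barrier that comes to 27.1 kcal/mol in electronic energy above the minimum at the reactant end of the path at B3LYP-D3(BJ)/def2-SVP in the gas phase. Beside it stands a barrier that comes to 26.5 kcal/mol in electronic energy above the minimum at the reactant end of the path at ωB97M-V/def2-TZVP//B3LYP-D3(BJ)/def2-SVP in the gas phase.

How much of the change in the bonds that form and break has been made by then? The two forming and breaking bonds have made 15% of their change in bond order at the transition state, on average: by that measure (under 40% early, over 60% late) it is early; where it lies on the way, in per cent of the stretch, is another measure. The path has a single stage.

C3 is the atom to keep in view from here, and B4 the one that H4 has to leave. Next stop, H4 between C3 and B4 again: once 74% of the stretch of the path in which the bonds change lies behind, the electronic energy at B3LYP-D3(BJ)/def2-SVP in the gas phase has come to 4.6 kcal/mol above the minimum at the reactant end of the path; H4-C3 measures 1.15 Å (bond order 0.77), B4-H4 measures 1.69 Å (0.14).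

From the point at 74% of that stretch the energy has 33.4 kcal/mol yet to fall to the minimum at the product end of the path. The calculation gives a reaction energy of -28.8 kcal/mol in electronic energy between the minima at the two ends of the path at B3LYP-D3(BJ)/def2-SVP in the gas phase.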